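Begin at the reactant end of the path, before any bond has started to change, and look at what you have in front of you: `CC[CH:3]=[C:7]=O.CO[CH:2]=[C:1]=O>>CC[C@@H:3]1[C:7](=O)[C@@H:2](OC)[C:1]1=O`. The step drawn here, read from left to right, is a [2+2] cycloaddition of two ketenes to a cyclobutane-1,3-dione.

What are the two molecules? One is ethylketene, `CC[CH:3]=[C:7]=O`: C3 carries an ethyl group and a hydrogen, and it is joined by a double bond to C7, which carries a doubly bound oxygen. The other is methoxyketene, `CO[CH:2]=[C:1]=O`: C2 carries a methoxy group and a hydrogen, and it is joined by a double bond to C1, which also carries a doubly bound oxygen. So each molecule has two double bonds in a row, carbon to carbon and carbon to oxygen.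

Which bonds have to change? Follow the labelled atoms across the arrow. C3 ends up joined to C1, so the new bond C3-C1 forms. C2 ends up joined to C7, so the new bond C7-C2 forms. You can see that each new bond links a carbon bearing a substituent to the carbonyl carbon of the other molecule. No bond breaks as drawn: C3-C7 drops to a single bond, and C2-C1 drops to a single bond.

What stands at the product end? It is `CC[C@@H:3]1[C:7](=O)[C@@H:2](OC)[C:1]1=O`, a ring of four carbons that you can walk round as C3, C7, C2, C1 and back to C3. The carbonyl groups sit on C7 and C1, opposite each other across the ring, and C3 and C2 form the other opposite pair.

Now count the neighbours in the product. At C3 you find the ethyl group, a hydrogen, C7 and C1. At C2 you find the methoxy oxygen, a hydrogen, C7 and C1. At C7 there are the carbonyl oxygen, C3 and C2, and at C1 the carbonyl oxygen, C2 and C3. The ethyl group therefore stands on one reacting atom and the methoxy group on another, while C7 and C1 bear no group beyond their oxygens. Both C3 and C2 are drawn with a defined configuration.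

Energies are electronic, at B3LYP-D3(BJ)/def2-SVP in the gas phase, counted from the complex of the two partners; how far a bond has come means the share made of its change in Wiberg bond order between the path's two ends. This step's barrier is 9.6 kcal/mol and its reaction energy -30.2 kcal/mol. The saddle point in numbers: C3-C1 1.92 Å (bond order 0.45) and C7-C2 2.85 Å (bond order 0.06). On the mean the two forming bonds have come 28% of their way at the saddle point; the 68 steps of its class computed alike show a median of 39%, eight of ten between 29% and 47%: this step lies at the lower edge of that span, within a point of its end. Up to a reaction energy of -27.8 kcal/mol, their median, these steps make up the more downhill half, with saddle points at a median of 33%; the other half at 43%: in this class the bonds have come less far at the saddle points of the more downhill steps; this step is of the more downhill half. Beside two other classes computed alike, from the most downhill on, each with its median reaction energy and the median of how far the bonds have come at its saddle points: a 1,3-dipolar cycloaddition of an azide to an alkyne, 145 steps: -66.6 kcal/mol, 22%; this step's class, 68 steps: -27.8 kcal/mol, 39%; a loss of carbon monoxide from a furan-2,3-dione to an alpha-oxoketene, 158 steps: +18.8 kcal/mol, 69%. Over the steps of this step's class the bond in C3-C1's place is the further along at the saddle point in 99 of every 100, the one in C7-C2's place in 1; in 0 the two are level or no call can be made; in this step C3-C1 is the further along. In this step's class the bonds have come within 10 points of the class's median in eight of ten or more of the steps: so much to allow for on a next step of the class; less far the more downhill that next step is.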